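`Br[c:5]1o[cH:2][cH:3][cH:1]1.C1CC1[CH:7]=[O:8]`

Look at the two structures with nothing else at hand. The forecaster reasoned that the furan ring would attack through C5 at the carbonyl carbon C7. It reasoned that O8 should trail in its approach to C2. So the forecaster expected the carbon-carbon distance at the saddle point to be the closer contact, and it expected the carbon-oxygen distance to be somewhat longer. The forecaster argued that the furan would have to give up its cyclic stabilisation. It thought that the bicyclic acetal should offer no gain in energy. From this the forecaster concluded that the transition state should be late. The forecaster also assumed that joining two free molecules would carry a cost of its own in free energy, and it expected the climb to be a hard one for a step without a catalyst.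

Now read the drawing yourself before any number comes in. Let us name the players: partner A is `Br[c:5]1[cH:1][cH:3][cH:2]o1`, which bears C1, C2, C3 and C5, and partner B is `[O:8]=[CH:7]C1CC1`, which bears C7 and O8. The whole step is `Br[c:5]1o[cH:2][cH:3][cH:1]1.C1CC1[CH:7]=[O:8]>>Br[C@:5]12O[C@H:2]([CH:3]=[CH:1]1)[O:8][C@@H:7]2C1CC1`. What has to happen? C5-C7 forms and C2-O8 forms, and these two new bonds tie the aldehyde across the furan ring. In the drawn product C1-C3 rises to a double bond. C5-C1 drops to a single bond, C3-C2 drops to a single bond, and C7-O8 drops to a single bond. The bromine stays on C5 and the cyclopropyl ring stays on C7. At the saddle point the reacting atoms make a ring of six, and the path followed is the endo one.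

Where do the two new contacts stand at the saddle point? The optimised structure has C5-C7 at 1.93 Å at the transition state. On that carbon-carbon contact, the forecast of 2.02 Å for C5-C7 came out 0.09 Å too long, which counts as a hit. Turn to the oxygen end, where the same geometry shows C2-O8 at 1.95 Å. The forecast of 2.20 Å for C2-O8 came out 0.25 Å too long.

How tall is the climb? You need a convention before any energy: what follows is free energy (low modes after Grimme, 1 M) at ωB97M-V/def2-TZVP on geometries from B3LYP-D3(BJ)/def2-SVP in the gas phase wherever nothing else is named, with each barrier counted from the separated molecules. You can take the climb apart in electronic energy, and there the 30.0 kcal/mol of electronic energy to distort partner A, the 19.5 kcal/mol of electronic energy to distort partner B and the electronic interaction energy of -23.6 kcal/mol between them add up to the barrier of 25.9 kcal/mol in electronic energy above the separated molecules at B3LYP-D3(BJ)/def2-SVP in the gas phase. Then comes the quantity you really want, and the calculation arrives at a barrier of 40.0 kcal/mol in free energy (low modes after Grimme, 1 M) above the separated molecules at ωB97M-V/def2-TZVP//B3LYP-D3(BJ)/def2-SVP in the gas phase. As to this height, the blind forecast of 34.0 kcal/mol for the barrier in free energy (low modes after Grimme, 1 M) above the separated molecules at ωB97M-V/def2-TZVP//B3LYP-D3(BJ)/def2-SVP in the gas phase came out 6.0 kcal/mol too low. For the step as a whole the computed balance is a reaction energy of 17.2 kcal/mol in free energy (low modes after Grimme, 1 M) between the separate, relaxed molecules of the two sides at ωB97M-V/def2-TZVP//B3LYP-D3(BJ)/def2-SVP in the gas phase.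

How far along is the bonding at the top? One definition is needed here: by bond order is meant the Wiberg bond order in the IAO basis, at B3LYP-D3(BJ)/def2-SVP. Counted that way, C5-C7 has covered 58% of the way to its product bond order at the transition state, and C2-O8 has covered 44% of the way to its product bond order. Put the pair on one scale and the two forming bonds have made 51% of their change in bond order on average. That brings you to the place of the saddle point on the path, where the blind forecast that the transition state would be late does not hold: this is a central transition state.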